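Which bonds change in the step below, what barrier does the calculation give for it in two treatments, and where does that step stand among its class? On the left of `C/[N:9]=[C:1](\c1ccc(C#N)cc1)[O:6][C:5](C)=O>>C[N:9]([C:1](c1ccc(C#N)cc1)=[O:6])[C:5](C)=O`, C1 carries a benzene ring with a cyano group at the ring position opposite the point of attachment, N9 carries a methyl group, and O6 carries an acetyl group through its carbonyl carbon, C5. The step drawn here, read from left to right, is a Mumm rearrangement.

The reactant holds a chain of four atoms, N9, C1, O6 and C5. N9 is joined to C1 by a double bond, C1 to O6 by a single bond, and O6 to C5 by a single bond. C5 has three substituents as drawn: O6, its carbonyl oxygen and a methyl group. The two ends of the chain, N9 and C5, share no bond in the reactant. One bond forms and one breaks: N9-C5 forms, and O6-C5 breaks. In the same step C1-O6 rises to a double bond and C1-N9 drops to a single bond. The benzene ring, the cyano group, both methyl groups and the carbonyl oxygen on C5 keep their bonds, and reactant and product are isomers. The product is an imide: N9 bears three carbon substituents, namely its methyl group, C1 and C5, and C1 has become a carbonyl carbon with O6 as its oxygen.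

Counted from the reactant at its lowest located minimum: electronic energies, gas phase, geometries from B3LYP-D3(BJ)/def2-SVP throughout. This step's barrier reads 22.5 kcal/mol at M06-2X/def2-TZVP and 20.4 kcal/mol at ωB97M-V/def2-TZVP, a move by -2.1 kcal/mol. Its class, 39 steps computed alike, has a median of -2.5 kcal/mol for that change, with eight of ten from -2.9 kcal/mol to -2.1 kcal/mol: this step lies at the upper edge of that span. Add the class's median to a barrier at M06-2X/def2-TZVP: in eight of ten or more of these steps the sum lay within 0.4 kcal/mol of the barrier at ωB97M-V/def2-TZVP; on a next step of the class allow for as much. Held against this step: the sum, 20.0 kcal/mol, lies 0.4 kcal/mol from the barrier at ωB97M-V/def2-TZVP, 20.4 kcal/mol: inside the allowance.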